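The forecaster saw the drawn reaction, `CC(O)([C:2](O)=[O:9])[CH2:4][OH:1]>>CC(O)([CH:2](O)[OH:9])[CH:4]=[O:1]`. It also saw the list of bonds that change, the level and the medium, and it saw no number of the calculation.

Read the way a chemist reads any drawing, the left side is a small molecule built around a quaternary carbon. That carbon holds a methyl group, a hydroxyl group, the carboxyl carbon C2 and the alcohol carbon C4. C4 carries H4 and the oxygen O1, and O1 carries H1. C2 carries a hydroxyl group and the double-bonded oxygen O9. On the right side C4 is an aldehyde carbon, and C2 holds the former H4 and two hydroxyl groups. So H4 has to go from C4 to C2, and H1 has to go from O1 to O9. C2-H4 and O9-H1 form, while C4-H4 and O1-H1 break. C4-O1 rises to a double bond and C2-O9 drops to a single bond. All of this happens in a single step.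

The forecaster pictured a concerted redox shift, with H4 moving as a hydride-like particle and H1 moving as a proton. It thought the passage of H1 between the two oxygens would be comfortable. The trouble was expected at H4. The forecaster argued that H4 had to cross between two carbons joined through the single quaternary carbon. It reasoned that H4 could not sit on the line between C4 and C2. It also reasoned that the two carbons would have to bend toward each other, and that this would make the shift costly. The forecaster judged the overall change to be uphill as well. It argued that a carboxylic acid was a very stable group, so that turning it into a carbon with two hydroxyl groups would cost energy. Such a step should have a transition state that looks like the product, with H4 already closer to C2 than to C4. From these costs the forecaster inferred a figure for the barrier, a late transition state and a length each for C2-H4 and C4-H4.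

Now to what the calculation gives. On the energies, the level is ωB97M-V/def2-TZVP//B3LYP-D3(BJ)/def2-SVP in the gas phase and the energies are given in electronic energy, unless something else is named; a barrier is counted from the minimum at the reactant end of the path. Across the whole change the calculation has a 19.1 kcal/mol reaction energy in electronic energy between the minima at the two ends of the path at ωB97M-V/def2-TZVP//B3LYP-D3(BJ)/def2-SVP in the gas phase. The step then has to clear a barrier in electronic energy above the minimum at the reactant end of the path at ωB97M-V/def2-TZVP//B3LYP-D3(BJ)/def2-SVP in the gas phase that comes to 68.1 kcal/mol. The blind forecast of 58.0 kcal/mol for the barrier in electronic energy above the minimum at the reactant end of the path at ωB97M-V/def2-TZVP//B3LYP-D3(BJ)/def2-SVP in the gas phase was 10.1 kcal/mol too low.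

The structure at the top of that climb has a single imaginary frequency of 1201i cm-1. Of the stretching of the four forming and breaking bonds in the imaginary mode, C4-H4 makes up 46%, and of the stretching of the four forming and breaking bonds in the imaginary mode, C2-H4 makes up 42%. Of the stretching of the four forming and breaking bonds in the imaginary mode, O1-H1 makes up 8%, and of the stretching of the four forming and breaking bonds in the imaginary mode, O9-H1 makes up 3%.

Next, the geometry around H4. The new carbon-hydrogen bond settles in with C2-H4 measuring 1.11 Å at the product end of the path. The structure at the top has C2-H4 measuring 1.58 Å at the transition state. The forecast of 1.35 Å for C2-H4 was 0.23 Å too short.

The bond being given up starts out with C4-H4 measuring 1.11 Å at the reactant end of the path. At the top of the climb the calculation has C4-H4 measuring 1.48 Å at the transition state. The forecast of 1.40 Å for C4-H4 was 0.08 Å too short, which counts as a hit. The guess that H4 would already be closer to C2 than to C4 at the transition state does not hold.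

H1 is the other moving hydrogen, and it starts on O1 with O1-H1 measuring 0.97 Å at the reactant end of the path. The optimised structure at the top carries O1-H1 measuring 1.55 Å at the transition state and O9-H1 measuring 1.04 Å.

Charges and bond orders come next. The bond orders are of Wiberg's kind, in the IAO basis and the charges are IAO charges, at B3LYP-D3(BJ)/def2-SVP. The reactant end has H4 with a charge of 0.11 e at the reactant end of the path and C4 with a charge of -0.05 e. The computed transition state has H4 with a charge of -0.03 e at the transition state and C4 with a charge of 0.13 e. For the two carbon-oxygen bonds it shows a bond order of 1.45 for C4-O1 and a bond order of 1.21 for C2-O9.

How far have the four bonds to hydrogen come? C2-H4 has made 40% of its change in bond order, and C4-H4 has made 53% of its change in bond order. O9-H1 has made 79% of its change in bond order, and O1-H1 has made 80% of its change in bond order. The four forming and breaking bonds have made 63% of their change in bond order on average. The blind forecast that the transition state would be late holds: this is a late transition state.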